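Two bonds have to be made in `c1ccc([N+:3](=[CH2:7])[O-:6])cc1.CCO[C:5]#[CH:8]>>CCO[C:5]1=[CH:8][O:6][N:3](c2ccccc2)[CH2:7]1`: C7-C5 and O6-C8. No bond has to be broken outright; C7-N3 drops to a single bond and C5-C8 drops to a double bond. In the first reactant, C7 is a methylene end joined to N3, and N3 also carries the phenyl group and O6. N3 bears a formal positive charge and O6 a formal negative one. In the second reactant, C5 bears the ethoxy group and C8 bears a hydrogen. C7 joins C5 and O6 joins C8, so a five-membered ring closes through C5, C8, O6, N3 and C7. The ethoxy group stays on C5 and the phenyl group stays on N3.

The step drawn here, read from left to right, is a 1,3-dipolar cycloaddition of a nitrone to an alkyne. At the saddle point of this step, the reacting atoms form a ring of five atoms. That saddle point and the minima on both sides were optimised at B3LYP-D3(BJ)/def2-SVP in the gas phase, and each further level is a single point on those structures. How high is the barrier, and how far does its value differ from one level to the next on these structures? What does each level give for the reaction energy?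

Unless something else is named, an energy here is an electronic energy at B3LYP-D3(BJ)/def2-SVP in the gas phase and a barrier is counted from the separated molecules. For the geometry's own level, the calculation arrives at a 5.9 kcal/mol barrier at B3LYP-D3(BJ)/def2-SVP in the gas phase, in electronic energy, above the separated molecules. The overall step comes out with a -58.0 kcal/mol reaction energy at B3LYP-D3(BJ)/def2-SVP in the gas phase, in electronic energy, between the separate, relaxed molecules of the two sides.

The first single point keeps the basis set of the geometry's level and uses B3LYP/def2-SVP. What does this change do to the numbers? The saddle point now stands at an 11.7 kcal/mol barrier at B3LYP/def2-SVP//B3LYP-D3(BJ)/def2-SVP in the gas phase, in electronic energy, above the separated molecules. The two sides of the step are separated by a -53.3 kcal/mol reaction energy at B3LYP/def2-SVP//B3LYP-D3(BJ)/def2-SVP in the gas phase, in electronic energy, between the separate, relaxed molecules of the two sides. As for the shift, from B3LYP-D3(BJ)/def2-SVP to B3LYP/def2-SVP//B3LYP-D3(BJ)/def2-SVP the barrier, counted from the separated molecules, rises by 5.8 kcal/mol; both barriers are in electronic energy in the gas phase.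

The basis set changes next, with B3LYP/6-31G(d). This single point returns an 11.0 kcal/mol barrier at B3LYP/6-31G(d)//B3LYP-D3(BJ)/def2-SVP in the gas phase, in electronic energy, above the separated molecules. For the overall step it returns a -53.6 kcal/mol reaction energy at B3LYP/6-31G(d)//B3LYP-D3(BJ)/def2-SVP in the gas phase, in electronic energy, between the separate, relaxed molecules of the two sides. In terms of the shift, from B3LYP-D3(BJ)/def2-SVP to B3LYP/6-31G(d)//B3LYP-D3(BJ)/def2-SVP the barrier, counted from the separated molecules, rises by 5.1 kcal/mol; both barriers are in electronic energy in the gas phase.

With that basis set kept, the next single point changes the functional. The same saddle point now carries an 8.1 kcal/mol barrier at M06-2X/6-31G(d)//B3LYP-D3(BJ)/def2-SVP in the gas phase, in electronic energy, above the separated molecules. The overall step carries a -62.2 kcal/mol reaction energy at M06-2X/6-31G(d)//B3LYP-D3(BJ)/def2-SVP in the gas phase, in electronic energy, between the separate, relaxed molecules of the two sides. Here, from B3LYP-D3(BJ)/def2-SVP to M06-2X/6-31G(d)//B3LYP-D3(BJ)/def2-SVP the barrier, counted from the separated molecules, rises by 2.2 kcal/mol; both barriers are in electronic energy in the gas phase.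

The final level on these structures is ωB97X-D/def2-TZVP. Its single points yield a 13.0 kcal/mol barrier at ωB97X-D/def2-TZVP//B3LYP-D3(BJ)/def2-SVP in the gas phase, in electronic energy, above the separated molecules. For the overall step they yield a -55.6 kcal/mol reaction energy at ωB97X-D/def2-TZVP//B3LYP-D3(BJ)/def2-SVP in the gas phase, in electronic energy, between the separate, relaxed molecules of the two sides. For this final level, from B3LYP-D3(BJ)/def2-SVP to ωB97X-D/def2-TZVP//B3LYP-D3(BJ)/def2-SVP the barrier, counted from the separated molecules, rises by 7.1 kcal/mol; both barriers are in electronic energy in the gas phase.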